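`FC(F)(F)/[CH:4]=[CH:6]\[CH2:9][O:8][CH:2]=[CH2:3]`

The ring to keep in mind has six atoms: C3, C2, O8, C9, C6 and C4, in that order around it, and at the transition state it is a boat. The starting molecule is an open-chain ether, `C=COC/C=C\C(F)(F)F`, and with labels on the reacting atoms it reads `FC(F)(F)/[CH:4]=[CH:6]\[CH2:9][O:8][CH:2]=[CH2:3]`. Walking along the chain: C3 is a terminal methylene, doubly bonded to C2. C2 carries one hydrogen and is bonded to O8. On its other side O8 is bonded to C9, a methylene, and C9 is bonded to C6. C6 and C4 are the two carbons of the second alkene, each with one hydrogen. C4 also carries the trifluoromethyl group, the only group other than hydrogen on the six ring atoms. As drawn, that alkene is cis: the trifluoromethyl group and C9 stand on the same side of it. Note that the starting ether has no ring of its own and no stereocentre.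

Now what happens, all in the one step, `FC(F)(F)/[CH:4]=[CH:6]\[CH2:9][O:8][CH:2]=[CH2:3]>>FC(F)(F)[C@H:4]([CH2:3][CH:2]=[O:8])[CH:6]=[CH2:9]`. C3-C4 forms, tying the terminal methylene to the carbon that bears the trifluoromethyl group. O8-C9 breaks, and the oxygen parts from its methylene. C2-O8 rises to a double bond, which makes C2 an aldehyde carbon, and C3-C2 drops to a single bond. On the other side, C9-C6 rises to a double bond and C6-C4 drops to a single bond.

The product is `C=C[C@@H](CC=O)C(F)(F)F`, labelled `FC(F)(F)[C@H:4]([CH2:3][CH:2]=[O:8])[CH:6]=[CH2:9]`, an open-chain aldehyde. The trifluoromethyl group stays on C4, which is now a saturated stereocentre. C4 holds four different things: its hydrogen, the trifluoromethyl group, the methylene C3 leading on to the aldehyde carbon C2, and a vinyl group made of C6 and C9. O8 ends up as the aldehyde oxygen, and C9 ends up as the terminal methylene of the vinyl group.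

For this reaction's class there is a card, counted over 49 reactions that we computed ourselves; as drawn, each is a Claisen-type [3,3]-sigmatropic rearrangement of an allyl vinyl or allyl aryl ether, sulfide or amine, and each has a path that joins its two ends; all of them are computed here along the path that passes through a boat-shaped saddle point, start from a 6-substituted allyl vinyl ether, and vary in the (Z) group on the end carbon of the allyl part. At ωB97M-V/def2-TZVP//B3LYP-D3(BJ)/def2-SVP in the gas phase, all energies are electronic; a barrier counts from the minimum at the reactant end of the path. On the card the middle eight tenths of the barriers run from 37.4 kcal/mol to 41.1 kcal/mol, around a median of 39.8 kcal/mol. With each member left out in turn, the median of the others misses its barrier by 1.4 kcal/mol on the mean and comes within two kcal/mol for 82% of them. Left out in its turn, this reaction is given 39.6 kcal/mol. Computed for this reaction itself, the barrier is 39.9 kcal/mol. Among the card's barriers this one lies inside the span that holds eight of ten. The estimate missed by 0.3 kcal/mol, too low; that is smaller than the card's mean error of 1.4 kcal/mol. At the saddle point, for C3-C4 eight of ten of the card's reactions have 2.44 Å to 2.52 Å, the card estimates 2.49 Å, and the calculation gives 2.41 Å; for O8-C9 eight of ten of the card's reactions have 1.97 Å to 2.10 Å, the card estimates 2.03 Å, and the calculation gives 1.92 Å. As judged by how far its bonds have changed, the saddle point is central.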